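In `Cl[C:6]1=[CH:5][CH:8]=[CH:1]CC1` the chlorine sits on C6, while C1, at the other end of the two ring double bonds, carries a hydrogen and stands next to a methylene group. In `O=[N+]([O-])[C:2]#[C:3]C(F)(F)F` the alkyne carbons carry a nitro group on C2 and a trifluoromethyl group on C3. The step as drawn is `Cl[C:6]1=[CH:5][CH:8]=[CH:1]CC1.O=[N+]([O-])[C:2]#[C:3]C(F)(F)F>>O=[N+]([O-])[C:2]1=[C:3](C(F)(F)F)[C@H:1]2CC[C@:6]1(Cl)[CH:5]=[CH:8]2`.

The step drawn here, read from left to right, is a Diels-Alder reaction with an alkyne as the dienophile.

Which bonds change? C6-C2 and C1-C3 are the two new bonds. C5-C8 rises to a double bond, while C6-C5 and C8-C1 drop to a single bond. C2-C3 goes from triple to double as drawn.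

How hard should the climb be? The forecaster judged the alkyne strongly activated by its two groups. It expected the rigid ring to keep the diene in the shape needed for reaction. A quaternary carbon forming at C6 was thought to cost a little, and the forecaster thought this ring diene a less eager partner.

How much energy should the step release? The forecaster reasoned that two pi bonds traded for two sigma bonds should pay strongly. It thought the nitro group on a tetrasubstituted alkene and the chlorine on a quaternary carbon should moderate that gain.

How high is the barrier, then? What follows is electronic energy at ωB97M-V/def2-TZVP on geometries from B3LYP-D3(BJ)/def2-SVP in the gas phase, with each barrier counted from the separated molecules, wherever nothing else is named. The calculation finds a barrier of 8.9 kcal/mol above the separated molecules, in electronic energy at ωB97M-V/def2-TZVP//B3LYP-D3(BJ)/def2-SVP in the gas phase. The blind forecast of 15.0 kcal/mol for the barrier in electronic energy above the separated molecules at ωB97M-V/def2-TZVP//B3LYP-D3(BJ)/def2-SVP in the gas phase turned out 6.1 kcal/mol too high.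

What happens to that barrier as the kind of energy changes? Zero-point energy comes next, and the climb comes out as a barrier of 9.8 kcal/mol above the separated molecules, in electronic energy with zero-point energy at ωB97M-V/def2-TZVP//B3LYP-D3(BJ)/def2-SVP in the gas phase. Enthalpy brings a barrier of 9.4 kcal/mol above the separated molecules, in enthalpy at ωB97M-V/def2-TZVP//B3LYP-D3(BJ)/def2-SVP in the gas phase. Free energy brings a barrier of 23.5 kcal/mol above the separated molecules, in free energy (harmonic, 1 atm) at ωB97M-V/def2-TZVP//B3LYP-D3(BJ)/def2-SVP in the gas phase. Going from electronic energy to free energy (harmonic, 1 atm) at B3LYP-D3(BJ)/def2-SVP in the gas phase raises the barrier, counted from the separated molecules, by 14.6 kcal/mol. Treating the low modes after Grimme gives a barrier of 24.3 kcal/mol above the separated molecules, in free energy (low modes after Grimme, 1 atm) at ωB97M-V/def2-TZVP//B3LYP-D3(BJ)/def2-SVP in the gas phase.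

Which reference does a free energy count from? The standard state of a free energy for dissolved molecules is a fixed reference concentration of each species, where a gas is referred to a fixed pressure. On the concentration scale the harmonic treatment gives a barrier of 21.6 kcal/mol above the separated molecules, in free energy (harmonic, 1 M) at ωB97M-V/def2-TZVP//B3LYP-D3(BJ)/def2-SVP in the gas phase. The Grimme treatment on that scale gives a barrier of 22.4 kcal/mol above the separated molecules, in free energy (low modes after Grimme, 1 M) at ωB97M-V/def2-TZVP//B3LYP-D3(BJ)/def2-SVP in the gas phase.

Where does the step lead? The path closes with a reaction energy of -64.5 kcal/mol between the minima at the two ends of the path, in electronic energy at ωB97M-V/def2-TZVP//B3LYP-D3(BJ)/def2-SVP in the gas phase. The geometry level assigns a reaction energy of -58.7 kcal/mol between the minima at the two ends of the path, in electronic energy at B3LYP-D3(BJ)/def2-SVP in the gas phase. The two sides show a reaction energy of -70.6 kcal/mol between the separate, relaxed molecules of the two sides, in electronic energy at ωB97M-V/def2-TZVP//B3LYP-D3(BJ)/def2-SVP in the gas phase. The blind forecast of -48.0 kcal/mol for the reaction energy in electronic energy between the separate, relaxed molecules of the two sides at ωB97M-V/def2-TZVP//B3LYP-D3(BJ)/def2-SVP in the gas phase turned out 22.6 kcal/mol too high.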